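Which bonds change in the reaction `C[C@@H](C(=O)C(F)(F)F)[c:4]1[n:5][s:9][c:3](=O)[o:6]1>>C[C@@H](C(=O)C(F)(F)F)[C:4]#[N+:5][S-:9].O=[C:3]=[O:6]`, and how high is the barrier of this step?

C4-O6 and S9-C3 have to be broken, and no bond forms between atoms that were apart in the reactant. The two remaining changes lie in bonds that stay: C3-O6 rises to a double bond, and C4-N5 stands as a triple bond in the product `C[C@H](C#[N+][S-])C(=O)C(F)(F)F`.

The reactant `C[C@@H](C(=O)C(F)(F)F)[c:4]1[n:5][s:9][c:3](=O)[o:6]1` is a five-membered ring with one side chain. The ring runs C4, N5, S9, C3, O6 and back to C4. C3 also carries a carbonyl oxygen outside the ring, so it is bonded to sulfur and to two oxygens. C4 carries the side chain. The attached carbon of that chain bears a hydrogen, a methyl group and a ketone carbonyl, and the carbonyl ends in the trifluoromethyl group. None of these side-chain bonds stands among those that change.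

Now cut the ring at the two bonds named above. Two cuts in one ring give two fragments. One fragment holds C3, O6 and the carbonyl oxygen: this is carbon dioxide, `O=[C:3]=[O:6]`, with C3 doubly bonded to each oxygen. The other holds C4, N5 and S9 as an open chain on the side chain, with S9 at its end. As drawn, the reactant carries no formal charges, whereas N5 bears a formal positive charge and S9 a formal negative charge in `C[C@H](C#[N+][S-])C(=O)C(F)(F)F`. The two ends of the reaction are thus one neutral ring and two separate molecules, and one saddle point connects them. How high is that saddle point?

No structure was relaxed in a solvent: each number there rests on single points at the gas-phase geometries and is set against the gas phase; energies are electronic, at B3LYP-D3(BJ)/def2-SVP, the barrier counted from the minimum at the reactant end of the path; 0.5 kcal/mol or less counts as about the same. For this ring cleavage the calculation finds a barrier of 34.6 kcal/mol in the gas phase. In acetonitrile the conductor-like model lowers the barrier by 1.7 kcal/mol and SMD lowers it by 2.5 kcal/mol. In toluene the conductor-like model lowers the barrier by 0.8 kcal/mol and SMD lowers it by 1.2 kcal/mol. Acetonitrile leaves the barrier 0.9 kcal/mol below where toluene leaves it, both in the conductor-like model. Charges are IAO charges. The labelled atoms are, as drawn, the ring atoms C3, C4, N5, O6 and S9: at them C4-O6 and S9-C3 break, C3-O6 rises to a double bond, and C4-N5 stands as a triple bond in the product. Signs aside, the labelled atoms bear 0.23 e less charge at the transition state than at the reactant end of the path. In every 100 steps computed alike whose labelled atoms bear over 0.10 e less charge, signs aside, at the transition state, acetonitrile in the conductor-like model lowers the barrier in 31, raises it in 33 and leaves it about the same in 36: this step belongs to the 31 with the lower barrier; in SMD acetonitrile lowers this step's barrier. B3LYP-D3(BJ)/def2-SVP puts this step's gas-phase barrier too low: on the same geometries ωB97M-V/def2-TZVP gives 42.0 kcal/mol.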